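Study notes on one step, drawn with labels: `C[CH-:7][S@@+:5](C)[C:8](C)(C)[CH3:3]>>C[CH2:7][S:5]C.C[C:8](C)=[CH2:3]`.

At first sight the forecaster thought of C7 as a strong internal base that would pull H3 off C3.

Back to the drawing for a moment. C7 carries the formal negative charge and is bonded to S5, which carries the formal positive charge. S5 also bears a methyl group and C8. C8 bears three methyl carbons, and C3 is one of them, with H3 among its hydrogens. C7, S5, C8 and C3 form a chain of bonded atoms, with H3 at the C3 end. Reading the two sides: H3-C7 forms, H3-C3 breaks, C8-S5 breaks, and C3-C8 rises to a double bond. C7 ends up in the ethyl group of the sulfide, S5 keeps its methyl group, and both molecules on the right are neutral.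

As drawn, from left to right, this step is an alpha',beta elimination of a free sulfonium ylide over five centres, the ylide carbon taking the beta hydrogen, giving an alkene and a sulfide.

The forecaster argued that proton removal from a methyl group would be easy for so strong a base. The forecaster pictured the hydrogen transfer and the C8-S5 cleavage as one concerted event. The forecaster reasoned that C8-S5 would be weak from the start, with three methyl groups on C8. It also expected positive sulfur to be a good leaving group that would end as neutral sulfide. The alkene forming from C8 and C3 should assist the cleavage further. The forecaster argued that the collapse into two neutral molecules would be strongly downhill. A barrier estimate would then weigh the intrinsic cost of a cyclic hydrogen transfer against that pull and the good leaving group. For the geometry it expected a partly transferred hydrogen, with H3-C3 stretched and C8-S5 elongated from a normal single bond. The forecaster concluded that a concerted and exothermic step would have a transition state central in character.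

Now the calculation. The setting, unless another is named: electronic energy, ωB97M-V/def2-TZVP//B3LYP-D3(BJ)/def2-SVP, the gas phase, with a barrier measured from the reactant at its lowest located minimum.

Energy of the two sides: the step comes with a reaction energy of -32.0 kcal/mol at ωB97M-V/def2-TZVP//B3LYP-D3(BJ)/def2-SVP in the gas phase, in electronic energy, between the separate, relaxed molecules of the two sides. How high is the climb on the way there? The calculation gives an 18.9 kcal/mol barrier at ωB97M-V/def2-TZVP//B3LYP-D3(BJ)/def2-SVP in the gas phase, in electronic energy, above the reactant at its lowest located minimum. The blind forecast of 22.0 kcal/mol for the barrier in electronic energy above the reactant at its lowest located minimum at ωB97M-V/def2-TZVP//B3LYP-D3(BJ)/def2-SVP in the gas phase was 3.1 kcal/mol too high.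

Bond lengths now, beginning with the carbon that gives up H3. The computed path has H3-C3 measuring 1.10 Å at the reactant end of the path and H3-C3 measuring 1.19 Å at the transition state. The forecast of 1.32 Å for H3-C3 was 0.13 Å too long.

The bond from sulfur to the tertiary carbon is the other one that goes. Here the optimised structures have C8-S5 measuring 1.99 Å at the reactant end of the path and C8-S5 measuring 2.42 Å at the transition state. On that length, the forecast of 2.35 Å for C8-S5 was 0.07 Å too short, which counts as a hit.

For the bond forming at the ylide carbon, the path has H3-C7 measuring 1.78 Å and H3-C7 measuring 1.10 Å at the product end of the path. H3-C7 at the transition state, 1.78 Å, is longer than H3-C3, 1.19 Å.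

Next come electronic measures of the same structures. The bond orders are of Wiberg's kind, in the IAO basis and the charges are IAO charges, at B3LYP-D3(BJ)/def2-SVP.

For the ylide pair of atoms, the path opens with S5 with a charge of 0.68 e at the reactant end of the path and C7 with a charge of -0.61 e. Then come S5 with a charge of 0.43 e at the transition state and C7 with a charge of -0.47 e.

The three drawn bonds appear as H3-C7 with a bond order of 0.22, H3-C3 with a bond order of 0.73 and C8-S5 with a bond order of 0.37. The alkene bond appears as C3-C8 with a bond order of 1.19. The bond order of C8-S5 at the transition state, 0.37, is smaller than that of H3-C3, 0.73.

How far has each bond come? H3-C7 has covered 22% of the way to its product bond order at the transition state. H3-C3 has covered 23% of the way to its product bond order. C8-S5 has covered 44% of the way to its product bond order. At the transition state, C8-S5 is further along than H3-C7, and at the transition state, H3-C3 and H3-C7 are about equally far along. On average the three forming and breaking bonds stand at 30% of their change in bond order at the transition state. The same structure has a synchronicity of 0.77 at the transition state. The path runs in one stage.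

Where does the saddle point lie on the way from ylide to products? The blind forecast that the transition state would be central does not hold: the saddle point is early.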